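`c1cncc([C@H:9]2O[CH2:4][CH:6]=[CH:2]2)c1`

The five-membered ring holds one oxygen, and the two carbons next to that oxygen are the ones that lose hydrogen. C9 carries a pyridine ring and H9; C4 carries H4 and a second hydrogen. The other two ring carbons, C2 and C6, are joined by a double bond. The step as drawn is `c1cncc([C@H:9]2O[CH2:4][CH:6]=[CH:2]2)c1>>c1cncc(-[c:9]2o[cH:4][cH:6][cH:2]2)c1.[H][H]`. As drawn, from left to right, this step is a loss of dihydrogen from a five-membered ring (a 1,4-elimination across the ring). The H9-C9 and C4-H4 bonds break and H9-H4 forms. C9-C2 and C6-C4 rise to double bonds, C2-C6 drops to a single bond, and a furan ring bearing the pyridine ring is left.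

From the structures one would expect all of this in one concerted, thermal event. The forecaster reasoned that bringing the two hydrogens together above the ring would cost energy before their new bond had developed. The furan ring was expected to bring only a weak reward. It expected the pyridine ring to trim the barrier and the reaction energy by a small amount. The forecaster argued that two carbon-hydrogen bonds traded for one hydrogen-hydrogen bond should leave the reaction uphill.

How high is the climb? The level is ωB97M-V/def2-TZVP//B3LYP-D3(BJ)/def2-SVP in the gas phase and the energies are given in electronic energy, unless something else is named; a barrier is counted from the reactant at its lowest located minimum. The calculation gives a barrier in electronic energy above the reactant at its lowest located minimum at ωB97M-V/def2-TZVP//B3LYP-D3(BJ)/def2-SVP in the gas phase that comes to 52.0 kcal/mol. The blind forecast of 51.0 kcal/mol for the barrier in electronic energy above the reactant at its lowest located minimum at ωB97M-V/def2-TZVP//B3LYP-D3(BJ)/def2-SVP in the gas phase was 1.0 kcal/mol too low, which counts as a hit.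

That bare figure is one way to quote this saddle point. Adding the vibrations starts with a barrier in electronic energy with zero-point energy above the reactant at its lowest located minimum at ωB97M-V/def2-TZVP//B3LYP-D3(BJ)/def2-SVP in the gas phase that comes to 47.3 kcal/mol. Next comes a barrier in enthalpy above the reactant at its lowest located minimum at ωB97M-V/def2-TZVP//B3LYP-D3(BJ)/def2-SVP in the gas phase that comes to 46.9 kcal/mol. The free-energy picture opens with a barrier in free energy (harmonic, 1 atm) above the reactant at its lowest located minimum at ωB97M-V/def2-TZVP//B3LYP-D3(BJ)/def2-SVP in the gas phase that comes to 48.0 kcal/mol. A switch of standard state brings a barrier in free energy (harmonic, 1 M) above the reactant at its lowest located minimum at ωB97M-V/def2-TZVP//B3LYP-D3(BJ)/def2-SVP in the gas phase that comes to 48.0 kcal/mol.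

The treatment of low modes after Grimme places each vibration's entropy between that of a harmonic oscillator and that of a free rotor, the softer the vibration the closer to the rotor, while zero-point energy and enthalpy stay harmonic. This treatment yields a barrier in free energy (low modes after Grimme, 1 atm) above the reactant at its lowest located minimum at ωB97M-V/def2-TZVP//B3LYP-D3(BJ)/def2-SVP in the gas phase that comes to 47.7 kcal/mol. With the other standard state, the chemist reads a barrier in free energy (low modes after Grimme, 1 M) above the reactant at its lowest located minimum at ωB97M-V/def2-TZVP//B3LYP-D3(BJ)/def2-SVP in the gas phase that comes to 47.7 kcal/mol.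

Now the same structures with other methods. On the geometries optimised at B3LYP-D3(BJ)/def2-SVP, the saddle point's and those of the minima on both sides, the barrier in electronic energy above the reactant at its lowest located minimum in the gas phase comes to 48.4 kcal/mol at B3LYP-D3(BJ)/def2-SVP, 53.7 kcal/mol at M06-2X/6-31G(d), 48.0 kcal/mol at PBE0-D3(BJ)/def2-TZVP and 52.0 kcal/mol at ωB97M-V/def2-TZVP. Set against the geometry's own method, in electronic energy in the gas phase, the change from B3LYP-D3(BJ)/def2-SVP to M06-2X/6-31G(d)//B3LYP-D3(BJ)/def2-SVP raises the barrier, counted from the reactant at its lowest located minimum, by 5.3 kcal/mol. In electronic energy in the gas phase, the change from B3LYP-D3(BJ)/def2-SVP to PBE0-D3(BJ)/def2-TZVP//B3LYP-D3(BJ)/def2-SVP moves the barrier, counted from the reactant at its lowest located minimum, by 0.4 kcal/mol, which counts as about the same.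

A continuum solvent comes last. Going from the gas phase to a conductor-like polarizable continuum model of acetonitrile at B3LYP-D3(BJ)/def2-SVP, in electronic energy, moves the barrier, counted from the reactant at its lowest located minimum, by 0.6 kcal/mol, which counts as about the same, and going from the gas phase to the SMD (solvation model based on density) continuum model of acetonitrile at B3LYP-D3(BJ)/def2-SVP, in electronic energy, moves the barrier, counted from the reactant at its lowest located minimum, by 0.7 kcal/mol, which counts as about the same. Going from the gas phase to a conductor-like polarizable continuum model of toluene at B3LYP-D3(BJ)/def2-SVP, in electronic energy, moves the barrier, counted from the reactant at its lowest located minimum, by 0.4 kcal/mol, which counts as about the same, and going from the gas phase to the SMD (solvation model based on density) continuum model of toluene at B3LYP-D3(BJ)/def2-SVP, in electronic energy, moves the barrier, counted from the reactant at its lowest located minimum, by 0.5 kcal/mol, which counts as about the same.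

Where does the step lead? The path ends with a reaction energy of 9.8 kcal/mol in electronic energy between the minima at the two ends of the path at ωB97M-V/def2-TZVP//B3LYP-D3(BJ)/def2-SVP in the gas phase. The geometry's own method returns a reaction energy of 6.2 kcal/mol in electronic energy between the minima at the two ends of the path at B3LYP-D3(BJ)/def2-SVP in the gas phase. The calculation also has a reaction energy of 10.8 kcal/mol in electronic energy between the separate, relaxed molecules of the two sides at ωB97M-V/def2-TZVP//B3LYP-D3(BJ)/def2-SVP in the gas phase. The blind forecast of 13.0 kcal/mol for the reaction energy in electronic energy between the separate, relaxed molecules of the two sides at ωB97M-V/def2-TZVP//B3LYP-D3(BJ)/def2-SVP in the gas phase was 2.2 kcal/mol too high.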